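I begin with what the forecaster could see. It had the two drawn reactants, `[CH2:1]=[CH2:5]` and `N[CH:6](N)[CH:3](N)N`, and the two drawn products, `[CH3:1][CH3:5]` and `N[C:6](N)=[C:3](N)N`. It had the list of bonds that change. It had no length, no bond order, no charge and no energy from any calculation.

I read the drawing for myself. C3 carries H3 and two amino groups. C6 carries H6 and two amino groups. C3 and C6 are bonded to each other. C1 and C5 are the two carbons of the small alkene. C5-H3 forms. C1-H6 forms. H3-C3 breaks. H6-C6 breaks. In the products, C6-C3 rises to a double bond and C5-C1 drops to a single bond. The six reacting atoms are C1, C5, H3, C3, C6 and H6, and they close a ring of six at the transition state.

Now the forecast. The forecaster reasoned from the parent case without amino groups, where it expected a symmetric transition state and a barrier that it used as its reference. The forecaster thought that the nitrogen lone pairs would weaken the two carbon-hydrogen bonds of the hydrogen-giving partner. It also expected them to stabilise positive charge on C3 and C6, so that the barrier should lie below the reference. The forecaster argued that weak attractive contacts between the partners would bring the barrier down a little further. On the geometry, the forecaster reasoned that weaker bonds to hydrogen should shift the transition state slightly toward the reactant side. H3-C3 would then be stretched somewhat less than in the symmetric case, and C5-H3 should be somewhat longer. The forecaster judged both to be partial bonds of like order, so it expected a central transition state.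

That is the forecast. I turn to the calculation.

The RGD1 data set reports no path followed from this saddle point at a DFT level; it assigned the saddle point to this reaction with a trained classifier. The saddle point and the energies are the set's: electronic energies at B3LYP-D3/TZVP in the gas phase, each side as the set optimised it, each molecule on its own. Ours, at B3LYP-D3(BJ)/def2-SVP on the set's geometries, are the bond orders (Wiberg, IAO basis) and the IAO charges.

I take the hydrogen H3 and its new partner C5. The optimised saddle point has C5-H3 measuring 1.24 Å at the transition state. On that distance, the forecast of 1.43 Å for C5-H3 was 0.19 Å too long. Next I ask about the bond that H3 gives up. The same structure shows H3-C3 measuring 1.55 Å. The forecast of 1.32 Å for H3-C3 was 0.23 Å too short.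

What of the other hydrogen? For H6 I find C1-H6 measuring 1.73 Å and H6-C6 measuring 1.19 Å. The two hydrogens differ in this picture: C1-H6 at the transition state, 1.73 Å, is longer than C5-H3, 1.24 Å, and H3-C3 at the transition state, 1.55 Å, is longer than H6-C6, 1.19 Å.

I check this in bond orders. On the H3 side, C5-H3 stands at 66% of its change in bond order at the transition state, and H3-C3 stands at 67% of its change in bond order. With C5-H3 mostly formed and H3-C3 mostly broken, the two are less alike in bond order than the forecaster expected. On the H6 side, C1-H6 stands at 25% of its change in bond order, and H6-C6 stands at 26% of its change in bond order. Comparing the two new bonds, C5-H3 is further along than C1-H6 at the transition state. Comparing the two old ones, at the transition state, H6-C6 is less advanced than H3-C3. The single measure for this spread is a synchronicity of 0.70 at the transition state. The two carbon-carbon bonds of the ring show a bond order of 1.08 for C6-C3 at the transition state and a bond order of 1.31 for C5-C1.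

Where does the saddle point stand overall? The four forming and breaking bonds have made 46% of their change in bond order on average. As to its position, the blind forecast that the transition state would be central holds: the saddle point is central.

Now the energies. Between the two sides the calculation gives a -12.1 kcal/mol reaction energy. For the way back I note a 54.1 kcal/mol reverse barrier above the separate products. In the forward direction the saddle point means a barrier above the separate reactants that comes to 42.0 kcal/mol. Here the blind forecast of 36.0 kcal/mol for the barrier was 6.0 kcal/mol too low.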